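Start with the groups on the reacting atoms in the step as drawn: `Cl[C:6]#[N+:9][N-:1]c1ccccc1.Clc1ccc([C:8]#[CH:2])cc1>>Clc1ccc(-[c:8]2[n:1](-c3ccccc3)[n:9][c:6](Cl)[cH:2]2)cc1`. The step drawn here, read from left to right, is a 1,3-dipolar cycloaddition of a nitrile imine to an alkyne. The nitrile imine is a chain of three atoms, C6, N9 and N1. C6 carries a chlorine atom and is joined to N9 by a triple bond. N9 carries the formal positive charge and has no substituent of its own. N1 carries the formal negative charge and a phenyl ring. The alkyne has its triple bond between C8 and C2. C8 carries a phenyl ring with a chlorine atom para to the alkyne, and C2 carries a hydrogen atom. The two ends of the alkyne are therefore different, and the drawing says which end goes where. The product is a pyrazole with no formal charges on it. Its ring has five atoms, running C8, N1, N9, C6, C2 and back to C8. Two bonds are new on the product side. C6-C2 joins the chlorine-bearing carbon of the nitrile imine to the hydrogen-bearing end of the alkyne. N1-C8 joins the phenyl-bearing nitrogen to the aryl-bearing end of the alkyne. The two rings on N1 and C8 thus stand on neighbouring atoms of the pyrazole. No pair of atoms bonded on the left is apart on the right. What is gone is the two triple bonds: C6-N9 and C2-C8 are each triple in the reactants and are ring bonds of the pyrazole in the product.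

Both levels are run on one set of geometries, from B3LYP-D3(BJ)/def2-SVP; electronic energies in the gas phase are used throughout; each reaction energy is taken between the separate, relaxed molecules of the two sides. At B3LYP/def2-SVP this step's reaction energy is -101.8 kcal/mol; at B3LYP-D3(BJ)/def2-SVP it is -111.7 kcal/mol: a shift of -9.9 kcal/mol. Over 384 counted steps of this class, the median shift is -7.7 kcal/mol, with eight of ten between -9.7 kcal/mol and -5.3 kcal/mol; this step is among those counted and lies under that span. As to a further step of the class, the estimate of the reaction energy at B3LYP-D3(BJ)/def2-SVP is the value at B3LYP/def2-SVP less 7.7 kcal/mol, usually to within 2.4 kcal/mol, as far as that span reaches from the median; that margin is on the change of level alone. Applied to this step, the rule turns -101.8 kcal/mol into -109.5 kcal/mol (less 7.7 kcal/mol), against -111.7 kcal/mol at B3LYP-D3(BJ)/def2-SVP; the difference, 2.2 kcal/mol, is inside the margin; since the margin is the span's longer side, a step beyond the end nearer the median can still lie inside it.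

How often such an estimate holds was counted on some computed cases of the class; for further cases it may hold less often.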